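Look at the drawing with me: `F[C:5](=[CH2:3])[CH:6]=[O:7].CCS[CH:4]=[CH2:1]>>CCS[C@H:4]1[O:7][CH:6]=[C:5](F)[CH2:3][CH2:1]1`. Which groups sit on the reacting atoms? Fluorine sits on C5, which stands between the methylene end C3 and the aldehyde carbon C6, and C6 carries O7. On the other molecule, the ethylthio group sits on C4, whose partner C1 is a methylene end. What must change? C3-C1 forms and O7-C4 forms, so a six-membered ring closes. C6-O7, C3-C5 and C1-C4 each drop to a single bond, and C5-C6 rises to a double bond. As drawn, from left to right, this step is a hetero-Diels-Alder reaction of a heterodiene with an alkene.

How high should you guess the climb to be? From the structures one would expect the fluorine on C5 to pull density out of the heterodiene. The ethylthio group on C4 should push density into the alkene. The forecaster reasoned that this push-pull pair should put the barrier a little below that of the unsubstituted parent. The forecaster argued that two pi bonds become two sigma bonds and a ring, so the step should release energy.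

You need a convention now: unless the sentence names something else, read every energy as electronic energy at ωB97M-V/def2-TZVP on geometries from B3LYP-D3(BJ)/def2-SVP in the gas phase and every barrier as measured from the separated molecules. The transition state computed for this step is the exo one. The calculation gives a barrier of 20.1 kcal/mol in electronic energy above the separated molecules at ωB97M-V/def2-TZVP//B3LYP-D3(BJ)/def2-SVP in the gas phase. As for the height of that climb, the blind forecast of 19.0 kcal/mol for the barrier in electronic energy above the separated molecules at ωB97M-V/def2-TZVP//B3LYP-D3(BJ)/def2-SVP in the gas phase was 1.1 kcal/mol too low, which counts as a hit.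

What happens when you leave the bare electronic energy? With zero-point energy included, you reach a barrier of 22.1 kcal/mol in electronic energy with zero-point energy above the separated molecules at ωB97M-V/def2-TZVP//B3LYP-D3(BJ)/def2-SVP in the gas phase. Enthalpy brings a barrier of 21.4 kcal/mol in enthalpy above the separated molecules at ωB97M-V/def2-TZVP//B3LYP-D3(BJ)/def2-SVP in the gas phase. Next comes free energy, with a barrier of 35.2 kcal/mol in free energy (harmonic, 1 atm) above the separated molecules at ωB97M-V/def2-TZVP//B3LYP-D3(BJ)/def2-SVP in the gas phase. Treat the low modes after Grimme and you have a barrier of 35.7 kcal/mol in free energy (low modes after Grimme, 1 atm) above the separated molecules at ωB97M-V/def2-TZVP//B3LYP-D3(BJ)/def2-SVP in the gas phase. The standard state of a free energy for a dissolved species is the reference concentration, conventionally molar, at which that species is counted. The harmonic treatment on that footing gives a barrier of 33.3 kcal/mol in free energy (harmonic, 1 M) above the separated molecules at ωB97M-V/def2-TZVP//B3LYP-D3(BJ)/def2-SVP in the gas phase. The Grimme treatment on the same footing gives a barrier of 33.8 kcal/mol in free energy (low modes after Grimme, 1 M) above the separated molecules at ωB97M-V/def2-TZVP//B3LYP-D3(BJ)/def2-SVP in the gas phase.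

Now hold the structures fixed and change the method. One set of structures, the saddle point and the minima on both sides as optimised at B3LYP-D3(BJ)/def2-SVP, gives a barrier in electronic energy above the separated molecules in the gas phase of 10.8 kcal/mol at B3LYP-D3(BJ)/def2-SVP, 17.3 kcal/mol at B3LYP/6-31G(d), 15.9 kcal/mol at M06-2X/6-31G(d), 18.4 kcal/mol at M06-2X/def2-TZVP and 20.1 kcal/mol at ωB97M-V/def2-TZVP. Set against the geometry's own level, going from B3LYP-D3(BJ)/def2-SVP to B3LYP/6-31G(d)//B3LYP-D3(BJ)/def2-SVP, in electronic energy in the gas phase, raises the barrier, counted from the separated molecules, by 6.5 kcal/mol. In the same comparison, going from B3LYP-D3(BJ)/def2-SVP to M06-2X/6-31G(d)//B3LYP-D3(BJ)/def2-SVP, in electronic energy in the gas phase, raises the barrier, counted from the separated molecules, by 5.1 kcal/mol. The third entry is this: going from B3LYP-D3(BJ)/def2-SVP to M06-2X/def2-TZVP//B3LYP-D3(BJ)/def2-SVP, in electronic energy in the gas phase, raises the barrier, counted from the separated molecules, by 7.6 kcal/mol.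

And a continuum solvent? The barrier, counted from the separated molecules, moves by 0.9 kcal/mol on the way from the gas phase into a conductor-like polarizable continuum model of acetonitrile, at B3LYP-D3(BJ)/def2-SVP, in electronic energy: the two values count as about the same. Next, the barrier, counted from the separated molecules, moves by 0.4 kcal/mol on the way from the gas phase into the SMD (solvation model based on density) continuum model of acetonitrile, at B3LYP-D3(BJ)/def2-SVP, in electronic energy: the two values count as about the same. Then, the barrier, counted from the separated molecules, moves by 0.6 kcal/mol on the way from the gas phase into a conductor-like polarizable continuum model of toluene, at B3LYP-D3(BJ)/def2-SVP, in electronic energy: the two values count as about the same. Finally, the barrier, counted from the separated molecules, moves by 0.3 kcal/mol on the way from the gas phase into the SMD (solvation model based on density) continuum model of toluene, at B3LYP-D3(BJ)/def2-SVP, in electronic energy: the two values count as about the same.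

Where does the step lead? The step has a reaction energy that comes to -31.4 kcal/mol in electronic energy between the separate, relaxed molecules of the two sides at ωB97M-V/def2-TZVP//B3LYP-D3(BJ)/def2-SVP in the gas phase. The blind forecast of -24.0 kcal/mol for the reaction energy in electronic energy between the separate, relaxed molecules of the two sides at ωB97M-V/def2-TZVP//B3LYP-D3(BJ)/def2-SVP in the gas phase was 7.4 kcal/mol too high. The path has a reaction energy that comes to -26.7 kcal/mol in electronic energy between the minima at the two ends of the path at ωB97M-V/def2-TZVP//B3LYP-D3(BJ)/def2-SVP in the gas phase. The path also has a reaction energy that comes to -24.8 kcal/mol in electronic energy between the minima at the two ends of the path at B3LYP-D3(BJ)/def2-SVP in the gas phase.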